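`C[C@@H:8]1[CH:1]=[C:5](c2ccccc2)[CH2:4][O:3][C:7]1=O`

The reactant is a six-membered ring with one oxygen atom in it. C7 is the carbonyl carbon of the ring's ester group, and O3 is the ester oxygen that links C7 to the methylene carbon C4. C8, the ring neighbour of C7 on the other side, carries a methyl group and one hydrogen and is a stereocentre. C1 and C5 share the ring's one carbon-carbon double bond: C1 bears a hydrogen, and C5 bears a phenyl group and is bonded to C4. The step is drawn as `C[C@@H:8]1[CH:1]=[C:5](c2ccccc2)[CH2:4][O:3][C:7]1=O>>C/[CH:8]=[CH:1]/[C:5](c1ccccc1)=[CH2:4].O=[C:7]=[O:3]`. As drawn, from left to right, this step is a retro-hetero-Diels-Alder loss of carbon dioxide from a 3,6-dihydro-2-pyranone to a diene.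

Setting the two sides against each other gives the bonds that change. C8-C7 breaks and C4-O3 breaks, so the ring opens at two places. One of these is a carbon-carbon bond at the carbon that bears the methyl group; the other is a carbon-oxygen bond at the methylene carbon. C8-C1 rises to a double bond, C5-C4 rises to a double bond, and C1-C5 drops to a single bond. The four carbons C8, C1, C5 and C4 stay linked as one chain, and this chain is the diene, with the methyl group on C8, the phenyl group on C5 and a methylene end at C4. O3-C7 rises to a double bond, and C7 leaves with both its oxygen atoms as carbon dioxide.

Three questions are open. How high is the barrier to this loss of carbon dioxide? Where on the path does the transition state lie? And do C8-C7 and C4-O3 change together or one after the other?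

Barriers are counted from the minimum at the reactant end of the path; unless something else is named they are given in electronic energy, in the gas phase, at B3LYP-D3(BJ)/def2-SVP. By bond order is meant the Wiberg bond order in the IAO basis.

The two ring bonds that break are the ones to watch, C8-C7 at the carbonyl carbon and C4-O3 at the ester oxygen. At 4% of the stretch of the path in which the bonds change the electronic energy at B3LYP-D3(BJ)/def2-SVP in the gas phase is 13.0 kcal/mol above the minimum at the reactant end of the path, with C8-C7 at 1.55 Å (bond order 0.91), C4-O3 at 1.63 Å (0.84).

The next place to look is the top of the profile, at the two bonds that tie the carbon dioxide unit to the carbon chain. The transition state comes at 50% of the stretch of the path in which the bonds change, and judged by how far the bond changes have come, the transition state is central. At 50% of the stretch of the path in which the bonds change the electronic energy at B3LYP-D3(BJ)/def2-SVP in the gas phase is 39.8 kcal/mol above the minimum at the reactant end of the path, with C8-C7 at 1.84 Å (bond order 0.55), C4-O3 at 2.12 Å (0.31). The climb to that saddle point comes out as a barrier of 39.8 kcal/mol in electronic energy above the minimum at the reactant end of the path at B3LYP-D3(BJ)/def2-SVP in the gas phase. Beside it stands a barrier of 45.3 kcal/mol in electronic energy above the minimum at the reactant end of the path at ωB97M-V/def2-TZVP//B3LYP-D3(BJ)/def2-SVP in the gas phase.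

Which of the two breaking bonds changes first? Along the path the bonds change in one stage, and along the path C4-O3 changes before C8-C7. C4-O3 is half changed at 40% of the stretch of the path in which the bonds change, and C8-C7 is half changed at 55% of that stretch.

Beyond the transition state, the same two bonds remain the things to look at, now on the side toward the diene and carbon dioxide. At 96% of the stretch of the path in which the bonds change the electronic energy at B3LYP-D3(BJ)/def2-SVP in the gas phase is 18.4 kcal/mol above the minimum at the reactant end of the path, with C8-C7 at 2.36 Å (bond order 0.09), C4-O3 at 2.42 Å (0.03). The point at 96% of that stretch is not the path's end: its energy stands 19.9 kcal/mol above the minimum at the product end of the path. The step as a whole carries a -1.5 kcal/mol reaction energy in electronic energy between the minima at the two ends of the path at B3LYP-D3(BJ)/def2-SVP in the gas phase.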